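`[CH:7]#[N+:5][CH2-:2].COC(=O)OC[C:3]#[CH:4]>>COC(=O)OC[C:3]1=[CH:4][CH2:2][N:5]=[CH:7]1`

`[CH:7]#[N+:5][CH2-:2].COC(=O)CC[C:3]#[CH:4]>>COC(=O)CC[C:3]1=[CH:4][CH2:2][N:5]=[CH:7]1`

The pair shown is made of two reactions of a single class: each time, from left to right as drawn, a 1,3-dipolar cycloaddition of a nitrile ylide to an alkyne.

Swap one group and you pass from the methoxycarbonyloxy member to the (methoxycarbonyl)methyl member: the methoxycarbonyloxy group on the one alkyne is a (methoxycarbonyl)methyl group on the other. On the left-hand side of each reaction stand two molecules. One is the nitrile ylide, with C7 as its terminal carbon, N5 in the middle carrying the plus charge and C2 as the methylene end carrying the minus charge. The other is a terminal alkyne, with C4 as the end carbon bearing hydrogen and C3 as the inner carbon bearing the substituent. On the right-hand side stands one molecule, a five-membered ring of C3, C4, C2, N5 and C7, with no formal charges. The right-hand side has two bonds that the left-hand side lacks: C7-C3 forms and C2-C4 forms. No bond is gone outright. C3-C4 is a triple bond on the left and a double bond on the right, and the triple bond of the ylide is a double bond in the ring. The changed group sits on neither C3 nor C4. On each side a methylene carbon is attached to C3 and the changed group hangs on that methylene, so one carbon lies between the group and C3.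

Lower means more negative or less positive, and a lower member is named only where the two differ by more than 1.0 kcal/mol; for both members the reaction energy is taken between the separate, relaxed molecules of the two sides, right-hand side less left-hand side; the level B3LYP-D3(BJ)/def2-SVP and the gas phase are common to the four reaction energies; the structures of reactants and products were optimised once, at B3LYP-D3(BJ)/def2-SVP, and their harmonic frequencies come from that level too; each free energy is that of ideal gases at 1 atm and 298.15 K; where two molecules become one, the free motion of two is traded for vibration in one, and the entropy so lost puts the reaction energy in free energy above the electronic one.

For the reaction energy in electronic energy the calculation returns -95.3 kcal/mol for the methoxycarbonyloxy member and -92.6 kcal/mol for the (methoxycarbonyl)methyl member: the methoxycarbonyloxy member is lower in reaction energy by 2.7 kcal/mol.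

In free energy, -76.0 kcal/mol is computed as the reaction energy of the methoxycarbonyloxy member, -73.0 kcal/mol as that of the (methoxycarbonyl)methyl member; the difference comes to 3.0 kcal/mol, and the lower value belongs to the methoxycarbonyloxy member.

The difference, the (methoxycarbonyl)methyl member's reaction energy less the methoxycarbonyloxy member's, is what a formal exchange would cost or give: the (methoxycarbonyl)methyl member's reaction forwards together with the methoxycarbonyloxy member's backwards.

Between electronic energy and free energy the shifts in reaction energy are +19.3 kcal/mol for the methoxycarbonyloxy member, +19.6 kcal/mol for the (methoxycarbonyl)methyl member; the difference was +2.7 kcal/mol and becomes +3.0 kcal/mol: a change of 0.3 kcal/mol.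

Within the class (330 counted pairs from 305 reactions), this change of the kind of energy shifts a reaction energy by 19.2 kcal/mol and the difference within a pair by 0.4 kcal/mol, median sizes; in eight pairs out of ten the difference changes by at most 0.8 kcal/mol; a lower member is named in electronic energy in 193 pairs; in free energy that member stays lower in 169, gives way in none, and the call is too close in 24; this pair was itself counted for the class.

If a further pair from the class is to be judged, no correction is applied: the difference in electronic energy is taken over in free energy, and eight times out of ten that misses by 0.8 kcal/mol or less; the ranking is kept in 169 of 193 ranked pairs; a difference changes by 0.4 kcal/mol in the median, a reaction energy on its own shifts by 19.2 kcal/mol: at least twice as much; whether the harmonic treatment is right in itself, these counts do not say.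

This pair's own difference changes by 0.3 kcal/mol between the two settings, within the rule's 0.8 kcal/mol; the methoxycarbonyloxy member stays the lower member, in electronic energy and in free energy.

How often such an estimate holds was counted on some computed cases of the class; for further cases it may hold less often.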